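`CCOC(=O)[C:5](=[O:9])[CH2:1][Si:2](C)(C)C`

We have one bond to make, Si2-O9, and one bond to break, Si2-C1, and here is the step that holds them: `CCOC(=O)[C:5](=[O:9])[CH2:1][Si:2](C)(C)C>>CCOC(=O)[C:5]([O:9][Si:2](C)(C)C)=[CH2:1]`. The step drawn here, read from left to right, is a 1,3-shift of a silyl group from carbon to oxygen.

Let us read the left side slowly. C1 is a methylene carbon, and it carries Si2 with its three methyl groups. C1 is joined to C5, and C5 carries O9 as a ketone oxygen; the other neighbour of C5 is the ester group with its ethyl chain. Counting along the chain from Si2, we meet C1, then C5, then O9, and the new bond joins the two ends of that short chain.

On the right side Si2 stands on O9, and C1 is a terminal methylene end. C1-C5 rises to a double bond, and C5-O9 drops to a single bond. C1 and C5 stay connected in both drawings, and O9 stays on C5: only Si2 changes its partner. The ester group is drawn alike on both sides, and so are the three methyl groups on Si2.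

We have the whole change on the board now. What we want next is where the silicon stands along the path and how much energy that takes.

What follows is electronic energy at B3LYP-D3(BJ)/def2-SVP in the gas phase wherever nothing else is named, with each barrier counted from the minimum at the reactant end of the path. Charges are IAO charges and bond orders are Wiberg bond orders in the IAO basis. The path runs in one stage.

We put a finger on Si2 and look at its two neighbours in this story, O9 and C1. 1% into the stretch of the path in which the bonds change, the electronic energy at B3LYP-D3(BJ)/def2-SVP in the gas phase stands at 17.5 kcal/mol above the minimum at the reactant end of the path; Si2-O9 is 2.47 Å long (bond order 0.08), Si2-C1 is 1.96 Å long (0.76).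

We move the finger on along the path, with the same atom under it. Where does the transition state lie? The transition state lies at 49% of the stretch of the path in which the bonds change.

How high is it? The calculation gives a barrier of 37.3 kcal/mol in electronic energy above the minimum at the reactant end of the path at B3LYP-D3(BJ)/def2-SVP in the gas phase. Beside it stands a barrier of 33.9 kcal/mol in electronic energy above the minimum at the reactant end of the path at ωB97M-V/def2-TZVP//B3LYP-D3(BJ)/def2-SVP in the gas phase.

How far have the two drawn bonds come at that saddle point? The two forming and breaking bonds have made 53% of their change in bond order at the transition state, on average: by that measure (under 40% early, over 60% late) it is central; where it lies on the way, in per cent of the stretch, is another measure.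

And what do Si2-O9 and Si2-C1 look like at the transition state itself? 49% into the stretch of the path in which the bonds change, the electronic energy at B3LYP-D3(BJ)/def2-SVP in the gas phase stands at 37.3 kcal/mol above the minimum at the reactant end of the path; Si2-O9 is 2.04 Å long (bond order 0.37), Si2-C1 is 2.31 Å long (0.35). At 49% of that stretch the path is not yet at its end: the energy there lies 49.2 kcal/mol above the minimum at the product end of the path. For the whole step we have a -11.9 kcal/mol reaction energy in electronic energy between the minima at the two ends of the path at B3LYP-D3(BJ)/def2-SVP in the gas phase.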